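What is the barrier of this step in the two kinds of calculation, and what do I allow for on a next step of its class?

Start with the groups on the reacting atoms, as the drawing has them: `[H]/N=[C:3](\N)[CH2:4][C@@H:2](O)[CH:1]=O>>O[CH:2]=[CH2:4].[H]/N=[C:3](\N)[CH:1]=O`. By its class are meant the steps of two public data sets, computed anew, that share its pattern of bonds formed, broken and changed in order between the same elements.

The reactant is a single open chain of four carbons, running from C3 through C4 and C2 to C1. At one end stands C3, the carbon of an amidine group: it carries a doubly bonded imine nitrogen, which bears one hydrogen, and a singly bonded amino group. Next to it sits C4, a methylene carbon with two hydrogens. C2 carries one hydrogen and a hydroxyl group, and it is drawn as a stereocentre with a defined configuration. At the other end stands C1, the carbon of an aldehyde group, with its hydrogen and its doubly bonded oxygen.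

Now the bonds. In the same step, C2-C1 breaks, C4-C3 breaks and C3-C1 forms, while C2-C4 rises to a double bond. No bond to a nitrogen, an oxygen or a hydrogen changes. At the saddle point the reacting atoms C1, C2, C3 and C4 form a ring of four atoms. One molecule becomes two. The new bond C3-C1 joins the aldehyde carbon to the amidine carbon in `[H]/N=[C:3](\N)[CH:1]=O`, so the aldehyde group now stands on C3, beside the imine and amino groups. The new double bond C2-C4 belongs to the enol `[CH2:4]=[CH:2]O`, where C2 bears the hydroxyl group and one hydrogen, and C4 is a methylene end.

Gas phase, electronic energies, barriers from the minimum at the reactant end of the path; the geometries come from B3LYP-D3(BJ)/def2-SVP. -0.2 kcal/mol: by so much this step's barrier moves from B3LYP/def2-SVP, 82.2 kcal/mol, to B3LYP-D3(BJ)/def2-SVP, 82.0 kcal/mol. The 413 steps of its class computed alike show -0.5 kcal/mol in the median for that change, eight of ten between -1.3 kcal/mol and +0.1 kcal/mol: this step lies inside that span. The class's median move, -0.5 kcal/mol, is small: what counts on a next step of this class computed alike is the allowance: the barrier at B3LYP/def2-SVP with the median added came within 0.8 kcal/mol of the barrier at B3LYP-D3(BJ)/def2-SVP in eight of ten or more of these steps. For this step too the sum came within the allowance: 81.7 kcal/mol, 0.3 kcal/mol from its barrier at B3LYP-D3(BJ)/def2-SVP; taken as it is, the barrier at B3LYP/def2-SVP misses that at B3LYP-D3(BJ)/def2-SVP by 0.2 kcal/mol; this step is itself among the 413 steps counted.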